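Question: for the shift of the aminooxy group in `N/[N:6]=[C:2](/O)[C:5](=O)[O:7]N` to give `N[N:6]([O:7]N)[C:2](O)=[C:5]=O`, what did a forecast made from the structures alone expect of the transition state and its barrier, and what does the calculation give?

The forecaster could see the two drawn structures, the list of bonds that change, and the method that was to be used. It could see no energy, no length and no bond order.

The structures say this much. In the reactant O7 is bonded to C5, the carbon that also carries a doubly bonded oxygen. N6 is doubly bonded to C2 and carries an amino group, and C2 carries a hydroxy group. In the step O7-N6 forms and C5-O7 breaks. C2-N6 drops to a single bond, and C5-C2 rises to a double bond. The reacting atoms O7, C5, C2 and N6 make up a ring of four atoms at the transition state. In the product N6 holds both the amino group and the aminooxy group.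

The forecaster reasoned that a shift through a ring of four atoms would suffer from poor orbital overlap. It reasoned also that an electronegative oxygen moving toward an electronegative nitrogen should make a smooth slide harder. The forecaster thought that the hydroxy group on C2 and the amino group on N6 could help somewhat, but that neither could make up for the loss of conjugation. On the barrier, the forecaster concluded that it would be high. The forecaster judged the product side to be much the less stable one, and it reasoned that the transition state should therefore look like the product and stand late on the path. For the geometry, the forecaster expected the breaking bond to be stretched well past a normal single bond. The forming bond, it thought, should already be fairly short, with O7 bridging C5 and N6 across C2.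

Now the calculation, geometry before energy. The saddle point has lengths of 1.95 Å for O7-N6 and 1.85 Å for C5-O7 at the transition state. For reference, the calculation gives C5-O7 measuring 1.36 Å at the reactant end of the path and O7-N6 measuring 1.47 Å at the product end of the path. To say how far each bond has changed, a convention is needed: the charges are IAO charges and the bond orders are of Wiberg's kind, in the IAO basis, at B3LYP-D3(BJ)/def2-SVP. The calculation gives an O7-N6 bond order of 0.41 at the transition state and a C5-O7 bond order of 0.37. For the forming bond, O7-N6 stands at 46% of its change in bond order; for the breaking bond, C5-O7 stands at 66% of its change in bond order. Over both, on average the two forming and breaking bonds stand at 56% of their change in bond order. As to the shape of the path, the path runs in two stages through a single transition state, with no minimum between them.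

For the energies, the level is M06-2X/def2-TZVP//B3LYP-D3(BJ)/def2-SVP in the gas phase and the energies are given in electronic energy, unless something else is named; a barrier is counted from the minimum at the reactant end of the path. The calculation gives a 74.2 kcal/mol barrier in electronic energy above the minimum at the reactant end of the path at M06-2X/def2-TZVP//B3LYP-D3(BJ)/def2-SVP in the gas phase. The whole step comes with a reaction energy of 62.5 kcal/mol in electronic energy between the minima at the two ends of the path at M06-2X/def2-TZVP//B3LYP-D3(BJ)/def2-SVP in the gas phase.

The verdicts follow, item by item. On the forming bond: the blind forecast of 1.82 Å for O7-N6 at the transition state came out 0.13 Å too short, which counts as a hit. On the breaking bond: the forecast of 1.98 Å for C5-O7 came out 0.13 Å too long, which counts as a hit. On the place of the saddle point along the path: the blind forecast that the transition state would be late does not hold: this is a central transition state. On the height of the climb: the blind forecast of 52.0 kcal/mol for the barrier in electronic energy above the minimum at the reactant end of the path at M06-2X/def2-TZVP//B3LYP-D3(BJ)/def2-SVP in the gas phase came out 22.2 kcal/mol too low.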